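Groups on the reacting atoms, read off `COCc1ccc(-[c:6]2[n:7][s:8][c:9](=O)[o:2]2)cc1>>COCc1ccc([C:6]#[N+:7][S-:8])cc1.O=[C:9]=[O:2]`: C6 carries a benzene ring, and that ring carries a methoxymethyl group para to C6. As drawn, from left to right, this step is a loss of carbon dioxide from a 1,3,4-oxathiazol-2-one to a nitrile sulfide.

The reactant, `COCc1ccc(-[c:6]2[n:7][s:8][c:9](=O)[o:2]2)cc1`, holds a heterocycle with five ring atoms. Going round it: C6 is bonded to N7, N7 to S8, S8 to C9, C9 to O2, and O2 back to C6. So the two ring carbons are C6 and C9, O2 bridges them directly, and N7 and S8 form the other bridge. C6 has N7 and O2 as ring neighbours, and the benzene ring is its substituent. C9 has S8 and O2 as ring neighbours and bears a carbonyl oxygen outside the ring. N7, S8 and O2 carry no substituent at all. The reactant is drawn with no formal charges. The methoxymethyl group and the benzene ring hold no bond that changes in this step.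

Two bonds break: C6-O2 and S8-C9. Those are two separate cuts through the ring, on opposite sides of it, so the ring is gone and two molecules result. The nitrogen-sulfur bond stands on both sides of the arrow and stays with the aryl fragment. What is new in `COCc1ccc([C:6]#[N+:7][S-:8])cc1`: C6-N7 is drawn as a triple bond, N7 bears a formal positive charge, and S8 is a terminal atom with a formal negative charge. What is new in `O=[C:9]=[O:2]`: C9-O2 is drawn as a double bond, and C9 bears two double bonds to oxygen, one of them to the former carbonyl oxygen.

In this class one molecule passes through the saddle point; level, geometries and harmonic frequencies: B3LYP-D3(BJ)/def2-SVP; an ideal gas, 298.15 K, 1 atm; barriers count from the reactant at its lowest located minimum. Added here are the changes in zero-point energy and thermal enthalpy and the entropy term, which is minus the temperature times the change in entropy. 33.7 kcal/mol in electronic energy, 30.2 kcal/mol in free energy: a correction of -3.5 kcal/mol. One molecule keeps its translation and nearly all its rotation: the entropy term alone comes to -2.0 kcal/mol. 197 reactions counted for the class: a median correction of -3.4 kcal/mol, four in five between -4.0 kcal/mol and -2.9 kcal/mol; here it lies inside that range. Among these reactions a correction of -3.4 kcal/mol brought the electronic barrier to the one in free energy, within a margin of 0.6 kcal/mol, in at least four cases in five. What the median correction gives here, 30.3 kcal/mol, misses the computed 30.2 kcal/mol by 0.1 kcal/mol: inside the margin. With the geometries unchanged, a better level, ωB97M-V/def2-TZVP, gives this step an electronic barrier of 41.4 kcal/mol.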